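`C[Si](C)(C)C[N:3]1[CH2:2][CH2:8][C:5]1=O>>C[Si](C)(C)C[N:3]=[C:5]=O.[CH2:2]=[CH2:8]`

`CC[N:3]1[CH2:2][CH2:8][C:5]1=O>>CC[N:3]=[C:5]=O.[CH2:2]=[CH2:8]`

Read from left to right, both reactions drawn here are of one class: each is a [2+2] cycloreversion of a beta-lactam to an alkene and an isocyanate.

The (trimethylsilyl)methyl member and the ethyl member share one core, a four-membered lactam ring. Going round that ring, N3 is bonded to C2, C2 to C8, C8 to C5, and C5 back to N3. C2 and C8 are plain methylene carbons, and C5 is the carbonyl carbon, with its oxygen outside the ring. Both members open this ring at the same two places: C8-C5 breaks and C2-N3 breaks. No bond forms between atoms that were apart in the drawing. C8-C2 rises to a double bond, and N3-C5 rises to a double bond. C2 and C8 make up the ethene, the product common to both members. The other product holds N3, C5 and the oxygen as an isocyanate. The one group that is changed sits on N3, outside the ring. In the (trimethylsilyl)methyl member, N3 carries a methylene that is bonded to a silicon bearing three methyl groups. In the ethyl member, N3 carries a methylene bearing one methyl group. N3 is an atom that loses a bond, and each group stays on it in the isocyanate.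

Both kinds of energy are computed on one set of geometries, optimised at B3LYP-D3(BJ)/def2-SVP, with the harmonic frequencies from there; the level B3LYP-D3(BJ)/def2-SVP and the gas phase apply to every barrier here; the two barriers have the same kind of zero: the reactant at its lowest located minimum; no lower barrier is named where the two lie within 1.0 kcal/mol; the free energies are for 298.15 K, each molecule taken as an ideal gas at 1 atm. In electronic energy, the (trimethylsilyl)methyl member has a barrier of 60.9 kcal/mol and the ethyl member one of 58.6 kcal/mol, a gap of 2.3 kcal/mol with the ethyl member as the lower. For the (trimethylsilyl)methyl member the barrier in free energy is 55.9 kcal/mol, for the ethyl member it is 54.6 kcal/mol; the gap is 1.3 kcal/mol, and the lower barrier is the ethyl member's. Going from electronic energy to free energy, the barrier of the (trimethylsilyl)methyl member moves by -5.0 kcal/mol, that of the ethyl member by -4.0 kcal/mol; with its sign, as the ethyl member's barrier less the (trimethylsilyl)methyl member's, the gap reads -2.3 kcal/mol and then -1.3 kcal/mol: a move of 1.0 kcal/mol. With 41 pairs of 32 reactions of this class counted, the same change of the kind of energy moves a barrier by 4.2 kcal/mol in the median and a pair's gap by 0.6 kcal/mol, sizes without sign; eight of ten gaps move by 1.0 kcal/mol or less; 12 of the pairs have a gap that is called in electronic energy: in free energy the order is kept in 8 of these, turned round in none and too close to call in 4; this pair is among those counted. When a further pair of the class is taken up, the gap in free energy is usually found within 1.0 kcal/mol of the gap in electronic energy; a barrier by itself moves by 4.2 kcal/mol in the median, at least twice as far as a gap (0.6 kcal/mol); what is counted is what the change of the kind of energy does to a pair's gap, not the error of the harmonic treatment. Worked on this pair: a move of 1.0 kcal/mol, within the allowance of 1.0 kcal/mol; the order of the two holds, with the ethyl member the lower in electronic energy as in free energy.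

How often such an estimate holds was counted on some computed cases of the class; for further cases it may hold less often.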